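The bonds to make in `CC(=O)/[CH:4]=[N+:3](\C)[CH2-:8].C/[CH:7]=[CH:1]/C=O>>CC(=O)[C@H:4]1[N:3](C)[CH2:8][C@H:7](C)[C@H:1]1C=O` are C4-C1 and C8-C7. C1-C7 and N3-C4 each drop to a single bond. Read the left-hand partner `[CH2-:8]/[N+:3](C)=[CH:4]/C(C)=O` atom by atom: C4 carries the acetyl group and is joined to N3 by a double bond, N3 carries a methyl group and a formal positive charge, and C8 is a methylene end with a formal negative charge. In the right-hand partner `C/[CH:7]=[CH:1]/C=O`, C1 carries the formyl group and C7 a methyl group, with the double bond between them. The product `CC(=O)[C@@H:4]1[C@H:1](C=O)[C@@H:7](C)[CH2:8][N:3]1C` holds all of this in one five-membered ring with a single nitrogen. Walk round that ring and the atoms come as C4, C1, C7, C8, N3, then back to C4. The acetyl, formyl and methyl groups stay on the atoms that brought them, and C4, C1 and C7 are stereocentres as drawn.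

As drawn, from left to right, this step is a 1,3-dipolar cycloaddition of an azomethine ylide to an alkene.

The transition state of this path is endo, with formyl as the reference group. Anyone planning this ring wants to know how high the step stands, where its transition state lies, and whether the two new bonds change together or one after the other.

Throughout, unless the sentence names something else, read every energy as electronic energy at B3LYP-D3(BJ)/def2-SVP in the gas phase and every barrier as measured from the complex of the two partners. For the bonds, by bond order is meant the Wiberg bond order in the IAO basis, by charge the IAO charge.

How high is the barrier? The climb comes out as a 2.3 kcal/mol barrier above the complex of the two partners, in electronic energy at B3LYP-D3(BJ)/def2-SVP in the gas phase. Beside it stands a 4.5 kcal/mol barrier above the complex of the two partners, in electronic energy at ωB97M-V/def2-TZVP//B3LYP-D3(BJ)/def2-SVP in the gas phase.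

Where on the path does the transition state lie? The transition state lies at 23% of the stretch of the path in which the bonds change. How far have the bond changes come there? Judged by how far the bond changes have come at the transition state, 20% on average (under 40% early, over 60% late), the transition state is early; the per cent of the stretch says where it lies on the way, which is another measure. Now take the two carbon pairs, C8 with C7 and C4 with C1. At 24% of the stretch of the path in which the bonds change, the electronic energy at B3LYP-D3(BJ)/def2-SVP in the gas phase is 2.3 kcal/mol above the complex of the two partners, with C4-C1 at 2.74 Å (bond order 0.13), C8-C7 at 2.25 Å (0.33).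

Do the two new bonds change together or one after the other? Along the path C4-C1 lags behind C8-C7. C8-C7 reaches half of its change at 34% of the stretch of the path in which the bonds change, and C4-C1 reaches half of its change at 70% of that stretch. The path has a single stage.

The pair to read next is C4 and C1, with C8 and C7 beside them. At 98% of the stretch of the path in which the bonds change, the electronic energy at B3LYP-D3(BJ)/def2-SVP in the gas phase is 26.6 kcal/mol below the complex of the two partners, with C4-C1 at 1.79 Å (bond order 0.79), C8-C7 at 1.56 Å (0.96). The point at 98% of that stretch is not the path's end: its energy stands 7.5 kcal/mol above the minimum at the product end of the path. Across the step the calculation gives a reaction energy of -34.1 kcal/mol between the minima at the two ends of the path, in electronic energy at B3LYP-D3(BJ)/def2-SVP in the gas phase. For steps of this kind the more reliable ωB97M-V/def2-TZVP puts the reaction energy about 9 kcal/mol lower than B3LYP-D3(BJ)/def2-SVP does, which would make it about -43 kcal/mol for this step.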